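A: Which bonds have to be made and broken in `Clc1cccc(-c2ccc([C:4]3=[CH:2][C:8](=[O:5])[C:10](=[O:7])[O:6]3)cc2)c1>>Clc1cccc(-c2ccc([C:4]([CH:2]=[C:8]=[O:5])=[O:6])cc2)c1.[C-:10]#[O+:7]`?

B: Two bonds have to break, O6-C10 and C10-C8, and every bond to be made is an added bond between atoms already joined. The step drawn here, read from left to right, is a loss of carbon monoxide from a furan-2,3-dione to an alpha-oxoketene.

Take the reactant, `[O:5]=[C:8]1[CH:2]=[C:4](c2ccc(-c3cccc(Cl)c3)cc2)[O:6][C:10]1=[O:7]`. It holds a five-membered ring. Its ring atoms run O6, C4, C2, C8, C10 and back to O6. C4 and C2 share the carbon-carbon double bond of the ring. C8 is a ketone carbon bearing O5. C10 is a carbonyl carbon bearing O7, bonded to the ring oxygen O6 and to C8, and the two carbonyl groups are adjacent. C4 bears a phenyl ring that carries, para to C4, a second phenyl ring with a chlorine meta to the link between the two rings. C2 bears one hydrogen.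

The product side has two molecules. The open-chain alpha-oxoketene, `[O:5]=[C:8]=[CH:2][C:4](=[O:6])c1ccc(-c2cccc(Cl)c2)cc1`, holds C4, C2, C8, O5 and O6, and carbon monoxide, `[C-:10]#[O+:7]`, holds C10 and O7. In the open chain, O6 is a ketone oxygen on C4: O6-C4 rises to a double bond, and C2-C4 drops to a single bond. C8-C2 rises to a double bond, and C8, bonded to C2 and O5 alone, carries two double bonds. C10-O7, drawn double in the ring, is drawn triple in carbon monoxide, with a formal negative charge on C10 and a formal positive charge on O7.

Each reaction energy is taken between the separate, relaxed molecules of the two sides; the energies are electronic, in the gas phase; the geometries come from B3LYP-D3(BJ)/def2-SVP and stay the same at both levels. From B3LYP-D3(BJ)/def2-SVP to ωB97M-V/def2-TZVP this step's reaction energy goes from 22.6 kcal/mol to 14.3 kcal/mol: the reaction energy shifts by -8.3 kcal/mol. Among the 350 steps counted for this class, the same change of level shifts the reaction energy by -8.0 kcal/mol in the median, by -8.7 kcal/mol to -6.3 kcal/mol in eight of ten; this step is among those counted and lies inside that span. With a further step of this class in hand, the estimate of the reaction energy at ωB97M-V/def2-TZVP is the value at B3LYP-D3(BJ)/def2-SVP less 8.0 kcal/mol; 1.7 kcal/mol is the margin, as far as that span reaches from the median; the margin is on the shift between the two levels alone, not on how accurate either level is. Worked on this step, 22.6 kcal/mol less 8.0 kcal/mol makes 14.6 kcal/mol, against 14.3 kcal/mol at ωB97M-V/def2-TZVP; the difference, 0.3 kcal/mol, is inside the margin.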